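In `O=S(=O)(c1ccccc1)[CH:3]=[N+:9]=[N-:8]` the diazo carbon C3 carries one hydrogen and the phenylsulfonyl group, and it is bonded to N9, which is bonded in turn to the terminal N8. In `CS[CH:6]=[CH2:7]` the methylthio group sits on C6, and C7 is a bare methylene end. The step as drawn is `O=S(=O)(c1ccccc1)[CH:3]=[N+:9]=[N-:8].CS[CH:6]=[CH2:7]>>CS[C@H:6]1[C@@H:3](S(=O)(=O)c2ccccc2)[N:9]=[N:8][CH2:7]1`.

As drawn, from left to right, this step is a 1,3-dipolar cycloaddition of a diazo compound to an alkene.

Two bonds form, C3-C6 and N8-C7. C6-C7 drops to a single bond, and C3-N9 drops to a single bond. The product is a five-membered ring made of C3, C6, C7, N8 and N9, with the sulfonyl and methylthio groups on neighbouring ring carbons.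

From the structures one would expect the sulfonyl group to make the dipole electron-poor. The sulfur lone pair should donate into the double bond of the other partner. The forecaster reasoned that this pairing would give a barrier below that of an unactivated diazoalkane with a plain alkene. The forecaster expected some added cost at the transition state from the two groups on adjacent ring carbons. The forecaster reasoned that turning the carbon-carbon double bond and the diazo system into two new single bonds and a ring azo linkage should be exothermic, and that the lost stabilisation of the diazo group would temper the gain slightly.

For the numbers, what follows is electronic energy at ωB97M-V/def2-TZVP on geometries from B3LYP-D3(BJ)/def2-SVP in the gas phase wherever nothing else is named, with each barrier counted from the separated molecules. How high is the saddle point? The calculation finds a barrier of 23.9 kcal/mol in electronic energy above the separated molecules at ωB97M-V/def2-TZVP//B3LYP-D3(BJ)/def2-SVP in the gas phase. The blind forecast of 14.0 kcal/mol for the barrier in electronic energy above the separated molecules at ωB97M-V/def2-TZVP//B3LYP-D3(BJ)/def2-SVP in the gas phase lies 9.9 kcal/mol under the calculated value.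

This one saddle point carries several further values. Zero-point energy comes first, and the saddle point stands at a barrier of 25.0 kcal/mol in electronic energy with zero-point energy above the separated molecules at ωB97M-V/def2-TZVP//B3LYP-D3(BJ)/def2-SVP in the gas phase. The enthalpy of activation is the enthalpy difference between the saddle point and the starting molecules, which takes in the vibrational and thermal energy on top of the electronic energy. Its value is a barrier of 24.4 kcal/mol in enthalpy above the separated molecules at ωB97M-V/def2-TZVP//B3LYP-D3(BJ)/def2-SVP in the gas phase. Free energy comes next, with a barrier of 38.4 kcal/mol in free energy (harmonic, 1 atm) above the separated molecules at ωB97M-V/def2-TZVP//B3LYP-D3(BJ)/def2-SVP in the gas phase. The Grimme treatment of the low modes gives a barrier of 39.0 kcal/mol in free energy (low modes after Grimme, 1 atm) above the separated molecules at ωB97M-V/def2-TZVP//B3LYP-D3(BJ)/def2-SVP in the gas phase. A change of standard state gives a barrier of 36.5 kcal/mol in free energy (harmonic, 1 M) above the separated molecules at ωB97M-V/def2-TZVP//B3LYP-D3(BJ)/def2-SVP in the gas phase. With both treatments in place the value is a barrier of 37.2 kcal/mol in free energy (low modes after Grimme, 1 M) above the separated molecules at ωB97M-V/def2-TZVP//B3LYP-D3(BJ)/def2-SVP in the gas phase.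

The count can also start somewhere else. From that zero the calculation has a barrier of 29.8 kcal/mol in electronic energy above the complex of the two partners at ωB97M-V/def2-TZVP//B3LYP-D3(BJ)/def2-SVP in the gas phase. The same zero in free energy yields a barrier of 31.7 kcal/mol in free energy (low modes after Grimme, 1 atm) above the complex of the two partners at ωB97M-V/def2-TZVP//B3LYP-D3(BJ)/def2-SVP in the gas phase.

Now the product side. The two sides differ by a -34.3 kcal/mol reaction energy in electronic energy between the separate, relaxed molecules of the two sides at ωB97M-V/def2-TZVP//B3LYP-D3(BJ)/def2-SVP in the gas phase. The blind forecast of -33.0 kcal/mol for the reaction energy in electronic energy between the separate, relaxed molecules of the two sides at ωB97M-V/def2-TZVP//B3LYP-D3(BJ)/def2-SVP in the gas phase lies 1.3 kcal/mol over the calculated value and counts as a hit. The path itself has a -26.0 kcal/mol reaction energy in electronic energy between the minima at the two ends of the path at ωB97M-V/def2-TZVP//B3LYP-D3(BJ)/def2-SVP in the gas phase. The geometry method gives a -22.2 kcal/mol reaction energy in electronic energy between the minima at the two ends of the path at B3LYP-D3(BJ)/def2-SVP in the gas phase.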